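Bonds to make and break, read from the drawing: `C[N:3]([C:2](N)=O)[CH2:9]N>>C/[N:3]=[CH:9]\N.N[CH:2]=O`. The steps of its class are taken from two public data sets and computed anew: those in which the same pattern of bonds between the same elements forms, breaks and changes in order. So C2-H9 forms, C9-H9 and N3-C2 break, and C9-N3 rises to a double bond.

One molecule goes in, a substituted urea. Its carbonyl carbon C2 bears the oxygen, an unsubstituted amino group and N3. N3 is the substituted nitrogen of the urea: it carries C2, C9 and a methyl group, and it has no hydrogen of its own. C9 is a methylene carbon standing between two nitrogens, with N3 on one side and a terminal amino group on the other. Of its two hydrogens, H9 is the one that changes partner: it starts on C9 and ends on C2. The atoms with bonds to account for are therefore C2, N3, C9 and H9. At the saddle point these reacting atoms form a ring of four atoms. The methyl group on N3, the amino group on C9, the amino group on C2 and the carbonyl oxygen all stay where they are drawn, on the same atoms on both sides of the arrow.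

Two molecules come out. The new C2-H9 bond makes C2 the formyl carbon of formamide, bearing H9, the oxygen and the amino group. The new double bond between C9 and N3 gives an amidine: C9 bears its amino group and its other hydrogen, N3 bears its methyl group, and the methyl and amino groups are drawn on the same side of that double bond.

On geometries from B3LYP-D3(BJ)/def2-SVP throughout: electronic energies in the gas phase, with barriers from the minimum at the reactant end of the path. The barrier of this step: 78.8 kcal/mol at B3LYP/def2-SVP; 78.5 kcal/mol at B3LYP-D3(BJ)/def2-SVP; the move, -0.3 kcal/mol. Eight of ten of the 86 steps of its class computed alike show a move between -0.7 kcal/mol and +0.2 kcal/mol, with a median of -0.3 kcal/mol: this step lies inside that span. Between B3LYP/def2-SVP and B3LYP-D3(BJ)/def2-SVP the class's median move is small, -0.3 kcal/mol: on a next step of this class computed alike it is the allowance that counts: 0.5 kcal/mol around the barrier at B3LYP/def2-SVP with the median added, as in eight of ten or more of these steps. On this step itself 78.8 kcal/mol with the median added gives 78.5 kcal/mol, 0.0 kcal/mol from the 78.5 kcal/mol at B3LYP-D3(BJ)/def2-SVP: within that allowance; without the median added the miss is 0.3 kcal/mol; this step is one of the 86 steps counted.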